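Take the bonds that have to be made and broken, and read them off the reaction as drawn: `Cl[C:8]#[N+:7][O-:1].CC(C)(C)C(=O)[CH:4]=[CH2:5]>>CC(C)(C)C(=O)[C@H:4]1[C:8](Cl)=[N:7][O:1][CH2:5]1`. The step drawn here, read from left to right, is a 1,3-dipolar cycloaddition of a nitrile oxide to an alkene.

So what has to be made? Two new bonds, C8-C4 and O1-C5. And what has to be broken? No pair of atoms comes apart here; two multiple bonds give up order. C8-N7, drawn as a triple bond, drops to a double bond, and C4-C5, drawn as a double bond, drops to a single bond. O1-N7 is drawn single on both sides of the arrow, so you read no change in it from the structures.

What are the two molecules? On the left you have a nitrile oxide, the chain C8, N7, O1. N7 carries a formal plus charge, O1 a formal minus charge, and C8 bears a chlorine atom as its one substituent. The partner is a ketone whose carbonyl carbon carries a tert-butyl group on one side and a vinyl group on the other. In that vinyl group, C4 is the inner carbon, with one hydrogen and the carbonyl group on it, and C5 is the methylene end. Which atom meets which? C8 bonds to C4, and O1 bonds to C5. At the saddle point the reacting atoms form a ring of five atoms, and the ketone's carbonyl group is s-cis to the reacting C4-C5 double bond.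

The product holds a new five-membered ring of three carbons, one nitrogen and one oxygen, with no formal charges left. In it C8 bears the chlorine and a double bond to N7, C4 is a stereocentre bearing the hydrogen and the tert-butyl ketone group, and C5 is a methylene bonded to O1.

Counted from the separated molecules: electronic energies, gas phase, geometries from B3LYP-D3(BJ)/def2-SVP throughout. 10.6 kcal/mol at B3LYP/def2-SVP, 3.2 kcal/mol at B3LYP-D3(BJ)/def2-SVP: this step's barrier moves by -7.4 kcal/mol between the two. Over 1,453 steps of the class, computed alike, that change has a median of -7.7 kcal/mol; its middle eight tenths run from -9.1 kcal/mol to -6.3 kcal/mol: this step lies inside that span. The barrier at B3LYP/def2-SVP with the class's median added came within 1.4 kcal/mol of the barrier at B3LYP-D3(BJ)/def2-SVP in eight of ten or more of these steps: allow for as much on a next step of the class. Tried on this step: 2.9 kcal/mol expected, 3.2 kcal/mol found at B3LYP-D3(BJ)/def2-SVP: off by 0.3 kcal/mol, inside the allowance.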